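`C=C/[CH:2]=[CH:6]\[CH:3]=[CH:7]/[CH2:4]c1ccc(Br)cc1`

How does exchanging the cyclobutyl group on C4 for a 4-bromophenyl group alter this hydrogen shift?

Start with what the two reactions share, drawn here for the 4-bromophenyl member, `C=C/[CH:2]=[CH:6]\[CH:3]=[CH:7]/[CH2:4]c1ccc(Br)cc1>>C=C[CH2:2]/[CH:6]=[CH:3]\[CH:7]=[CH:4]\c1ccc(Br)cc1`, and for the cyclobutyl member, `C=C/[CH:2]=[CH:6]\[CH:3]=[CH:7]/[CH2:4]C1CCC1>>C=C[CH2:2]/[CH:6]=[CH:3]\[CH:7]=[CH:4]\C1CCC1`. Walk along the chain in either one. A vinyl group sits on C2, C2 carries a double bond to C6, and C6 is joined by a single bond to C3. C3 carries a double bond to C7, and C7 is joined to C4, the carbon that holds H4. In both reactions H4-C4 breaks and H4-C2 forms in the same step. The double bonds shift along the chain as well: C4-C7 rises to a double bond, C3-C6 rises to a double bond, C7-C3 drops to a single bond, and C6-C2 drops to a single bond.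

One thing differs, the group on C4. It stands directly on an atom that loses a bond, the carbon that H4 leaves. Three questions are now open. Does the barrier change with that group, and in which direction? Do the distances to the moving hydrogen differ at the transition state? Where does each step end?

Before any energy, the convention: here the level is ωB97M-V/def2-TZVP//B3LYP-D3(BJ)/def2-SVP in the gas phase, energies are told in electronic energy and a barrier is measured from the reactant at its lowest located minimum, save where something else is named. In the calculation, going from the cyclobutyl member to the 4-bromophenyl member lowers the barrier in electronic energy above the reactant at its lowest located minimum at ωB97M-V/def2-TZVP//B3LYP-D3(BJ)/def2-SVP in the gas phase by 2.9 kcal/mol, from 41.9 kcal/mol to 39.0 kcal/mol.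

Now the two transition states, with the bonds at the moving hydrogen. The group stands on C4. The bond to ask about is therefore H4-C4, and beside it H4-C2, at the other end of the hydrogen's path. H4-C2 at the transition state of the cyclobutyl member, 1.49 Å, is longer than H4-C4, 1.43 Å. Turning to the other member, H4-C2 at the transition state of the 4-bromophenyl member, 1.48 Å, is longer than H4-C4, 1.42 Å.

How far have these bonds come? For that question, bond orders are Wiberg bond orders in the IAO basis, at B3LYP-D3(BJ)/def2-SVP. The two members are about the same in the H4-C2 distance, the H4-C4 distance, the share of its change in bond order that H4-C2 has made and the share of its change in bond order that H4-C4 has made, all at the transition state. As for the place of the saddle point on the path, the transition state is central in both members.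

That leaves the end of the step, `C=C[CH2:2]/[CH:6]=[CH:3]\[CH:7]=[CH:4]\c1ccc(Br)cc1` for one member and `C=C[CH2:2]/[CH:6]=[CH:3]\[CH:7]=[CH:4]\C1CCC1` for the other, each with the group now on a double bond at C4. Comparing each with its reactant, the reaction energy in electronic energy between the reactant and the product, each at its lowest located minimum at ωB97M-V/def2-TZVP//B3LYP-D3(BJ)/def2-SVP in the gas phase for the 4-bromophenyl member, 0.6 kcal/mol, is lower than that for the cyclobutyl member, 2.6 kcal/mol.

The method that supplied the geometries has barriers of its own, and there the barrier in electronic energy above the reactant at its lowest located minimum at B3LYP-D3(BJ)/def2-SVP in the gas phase for the 4-bromophenyl member, 35.9 kcal/mol, is lower than that for the cyclobutyl member, 39.7 kcal/mol.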